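`CC(=O)C(C)(C)[c:1]1[n:8][s:6][c:4](=O)[o:7]1>>CC(=O)C(C)(C)[C:1]#[N+:8][S-:6].O=[C:4]=[O:7]`

`COC(OC)C(C)(C)[c:1]1[n:8][s:6][c:4](=O)[o:7]1>>COC(OC)C(C)(C)[C:1]#[N+:8][S-:6].O=[C:4]=[O:7]`

As drawn, from left to right, either reaction is a loss of carbon dioxide from a 1,3,4-oxathiazol-2-one to a nitrile sulfide.

One group separates the two structures: the acetyl member carries an acetyl group, a ketone carbonyl with its methyl, and the dimethoxymethyl member carries a dimethoxymethyl group, one carbon holding a hydrogen and two methoxy groups. Everything else is shared. Each molecule has a five-membered ring of C1, N8, S6, C4 and O7, with a carbonyl oxygen on C4. Outside the ring, C1 bears a quaternary carbon with two methyl groups, and that same carbon holds the changed group. The changed group stands off the ring: its attaching carbon lies two bonds from C1, and none of its atoms gains or loses a bond. In both reactions two ring bonds break, C1-O7 and S6-C4, and no new bond forms between separate atoms. C4 departs with O7 and its carbonyl oxygen as carbon dioxide, and C4-O7 is drawn there as a double bond. The other product keeps the side chain: C1 is drawn with a triple bond to N8, which bears a positive charge, and S6 stands at the end of the chain with a negative charge.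

Both members' barriers are counted from the reactant at its lowest located minimum; both kinds of energy rest on the geometries computed at B3LYP-D3(BJ)/def2-SVP, and the harmonic frequencies are computed there too; the barriers are told at B3LYP-D3(BJ)/def2-SVP, in the gas phase, all of them; which barrier is the lower is said only for gaps over 1.0 kcal/mol; a zero-point-corrected energy holds the electronic energy and the zero-point energy of the harmonic vibrations. In electronic energy the calculation gives 32.1 kcal/mol for the acetyl member and 30.0 kcal/mol for the dimethoxymethyl member; between the two lies a gap of 2.1 kcal/mol, the dimethoxymethyl member being the lower. The barriers in the zero-point-corrected energy are 30.0 kcal/mol for the acetyl member and 28.1 kcal/mol for the dimethoxymethyl member; the dimethoxymethyl member's is the lower by 1.9 kcal/mol. With the change of the kind of energy the acetyl member's barrier moves by -2.1 kcal/mol and the dimethoxymethyl member's by -1.9 kcal/mol; the gap, the dimethoxymethyl member's barrier less the acetyl member's, goes from -2.1 kcal/mol to -1.9 kcal/mol: a move of 0.2 kcal/mol. Over 189 counted pairs, made of 157 reactions of this class, the same change of the kind of energy moves a barrier by 2.1 kcal/mol in the median and a pair's gap by 0.1 kcal/mol, sizes without sign; eight of ten gaps move by 0.1 kcal/mol or less; 73 of the pairs have a gap that is called in electronic energy: in the zero-point-corrected energy the order is kept in 69 of these, turned round in none and too close to call in 4; the count holds this pair too. Should a further pair of this class come up, the estimate of the gap in the zero-point-corrected energy is the gap in electronic energy, to within 0.1 kcal/mol in eight cases of ten; the barriers themselves move at least twice as far: 2.1 kcal/mol in the median against 0.1 kcal/mol; these numbers are on the change of the kind of energy alone, not on how true the harmonic treatment is. The gap of this pair moves by 0.2 kcal/mol, which lies beyond the 0.1 kcal/mol of eight in ten; and the order stands: the lower barrier is the dimethoxymethyl member's in electronic energy and in the zero-point-corrected energy.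

How often such an estimate holds was counted on some computed cases of the class; for further cases it may hold less often.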